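The bonds that have to be made and broken carry their atom labels in the reaction `[CH3:3][OH:4].C/[N:6]=[CH:9]/C1OCCO1>>[CH2:3]=[O:4].C[NH:6][CH2:9]C1OCCO1`. The step drawn here, read from left to right, is an uncatalysed transfer of two hydrogens from an alcohol to an imine. Two bonds form, H3-C9 and H4-N6, and two break, H3-C3 and O4-H4. The alcohol is methanol, `[CH3:3][OH:4]`: C3 carries H3 and two further hydrogens, and O4 carries H4. The imine `C/[N:6]=[CH:9]/C1OCCO1` has a methyl group on N6 and, on C9, one hydrogen and a dioxolane ring, a five-membered ring of three carbons and two oxygens, joined through the ring carbon that stands between the two oxygens. H3 passes from C3 to C9, and H4 passes from O4 to N6. C3-O4 rises to a double bond, giving formaldehyde, `C=O`. C9-N6 drops to a single bond, giving the amine `C[NH:6][CH2:9]C1OCCO1`, in which C9 is a methylene group between N6 and the ring carbon. The level is B3LYP-D3(BJ)/def2-SVP throughout, and the kind of energy is electronic; every barrier is taken from the separated molecules; every structure stays as optimised in the gas phase; a solvent model changes the energy alone. The barrier of this step is 17.7 kcal/mol in the gas phase, 19.6 kcal/mol in a conductor-like polarizable continuum model of acetonitrile; the shift with the change of medium is +1.9 kcal/mol. Looking at all 167 counted steps of this class, the median shift of the barrier is +1.3 kcal/mol; eight of ten lie between +0.6 kcal/mol and +1.9 kcal/mol; this step is one of the counted; it lies at the upper edge of that span. With a further step of the class in view, add 1.3 kcal/mol to its barrier in the gas phase to estimate the one in the conductor-like model of acetonitrile, plus or minus 0.7 kcal/mol, the span's greatest distance from the median; what the margin covers is the shift's spread among the counted steps, not a model's error; more than half of the median shift is margin here (0.7 kcal/mol of 1.3 kcal/mol): the direction carries to a further step, the size much less so. This step's barrier by the rule is 17.7 kcal/mol plus 1.3 kcal/mol, which is 19.0 kcal/mol; the barrier computed in the conductor-like model of acetonitrile is 19.6 kcal/mol, and that leaves 0.6 kcal/mol, inside the margin; had nothing been added, 1.9 kcal/mol would lie between the two. B3LYP-D3(BJ)/def2-SVP puts this step's gas-phase barrier too low: on the same geometries ωB97M-V/def2-TZVP gives 29.7 kcal/mol.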